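`COC[C@H:9]([O:5][CH:8]=[CH2:3])[CH:7]=[CH2:6]`

Look at the ring of atoms in which everything happens. Start at O5, go to C8, on to C3, jump across to C6, then to C7, then to C9, and C9 brings you back to O5. That is a ring of six reacting atoms at the transition state, and its shape in the calculation is a boat. The starting molecule is `COC[C@H:9]([O:5][CH:8]=[CH2:3])[CH:7]=[CH2:6]`, and what comes out is `COC/[CH:9]=[CH:7]/[CH2:6][CH2:3][CH:8]=[O:5]`.

What do the drawn structures tell you? C3-C6 forms. O5-C9 breaks. C8-O5 rises to a double bond, and you can see the aldehyde group in the product. C9-C7 rises to a double bond as well. C3-C8 drops to a single bond, and C7-C6 drops to a single bond. The methoxymethyl group hangs on C9 and takes no part in the ring.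

Three questions stay open, and you can keep them in mind while we walk along. Do the new carbon-carbon bond and the old carbon-oxygen bond change together, or one after the other? Where on the way does the transition state lie? And how high is it?

Two conventions before any number appears. On energies: barriers are counted from the minimum at the reactant end of the path; unless something else is named they are given in electronic energy, in the gas phase, at B3LYP-D3(BJ)/def2-SVP. On the electronic bookkeeping: the bond orders are of Wiberg's kind, in the IAO basis and the charges are IAO charges.

Now stand at the reactant end of the stretch and look at the two ends of the chain, C3 and C6, and at the link between O5 and C9. In the computed path, 3% into the stretch of the path in which the bonds change, the electronic energy at B3LYP-D3(BJ)/def2-SVP in the gas phase stands at 15.7 kcal/mol above the minimum at the reactant end of the path; C3-C6 is 2.79 Å long (bond order 0.03), O5-C9 is 1.53 Å long (0.83).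

Which of the two bonds goes through its change ahead of the other? As for the sequence, along the path O5-C9 changes before C3-C6. You can pin that down for each bond: O5-C9 is half changed at 35% of the stretch of the path in which the bonds change, and C3-C6 is half changed at 61% of that stretch.

Where is the top? On this path the transition state comes at 44% of that stretch. How do the two bonds compare there? The bond orders say that at the transition state, C3-C6 is less advanced than O5-C9.

How high is that top? The optimised saddle point stands for a 29.8 kcal/mol barrier in electronic energy above the minimum at the reactant end of the path at B3LYP-D3(BJ)/def2-SVP in the gas phase. A second treatment of the same geometries yields a 36.6 kcal/mol barrier in electronic energy above the minimum at the reactant end of the path at ωB97M-V/def2-TZVP//B3LYP-D3(BJ)/def2-SVP in the gas phase.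

Now go past the top toward the product end. Look once again at the same two pairs of atoms, C3 with C6 and O5 with C9, and compare for yourself with where they stood at our opening point. On the product side, 76% into the stretch of the path in which the bonds change, the electronic energy at B3LYP-D3(BJ)/def2-SVP in the gas phase stands at 19.4 kcal/mol above the minimum at the reactant end of the path; C3-C6 is 2.03 Å long (bond order 0.69), O5-C9 is 2.30 Å long (0.09).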